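`CS(=O)(=O)[N:6]=[S@:7](C)[CH2:3][C:1](C)=[CH2:8]`

How high is the barrier of this step, and which numbers can stand for "the barrier"? S7 carries a methyl group and a double bond to N6, and N6 carries a methylsulfonyl group. C3 is the methylene carbon between S7 and C1. C1 carries a methyl group and a double bond to the terminal methylene carbon C8. The reaction as drawn is `CS(=O)(=O)[N:6]=[S@:7](C)[CH2:3][C:1](C)=[CH2:8]>>CS(=O)(=O)[N:6]([CH2:8][C:1](C)=[CH2:3])[S:7]C`. The bond C8-N6 forms and C3-S7 breaks, while C1-C3 rises to a double bond and C8-C1 drops to a single bond. As drawn, from left to right, this step is a [2,3] rearrangement of an allyl sulfilimine to an N-allyl sulfenamide.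

The forecaster pictured one cyclic shift of six electrons with no intermediate. It reasoned that the methyl group on C1 should help and that the unsubstituted end C8 should leave the approach of N6 open. The forecaster reasoned that the sulfonyl group would work against bond formation at N6 but would also polarize the reactant. The forecaster judged the net effect on the barrier to be modest. The forecaster reasoned that the step would trade a weak polarized sulfur-nitrogen double bond and a carbon-sulfur single bond for a strong carbon-nitrogen single bond and a sulfur-nitrogen single bond. Loss of the formal charge separation should favour the product. The forecaster expected a strongly exothermic step.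

Now to the energies: unless the sentence names something else, read every energy as electronic energy at ωB97M-V/def2-TZVP on geometries from B3LYP-D3(BJ)/def2-SVP in the gas phase and every barrier as measured from the reactant at its lowest located minimum. The calculation gives a barrier of 20.2 kcal/mol above the reactant at its lowest located minimum, in electronic energy at ωB97M-V/def2-TZVP//B3LYP-D3(BJ)/def2-SVP in the gas phase. The blind forecast of 22.0 kcal/mol for the barrier in electronic energy above the reactant at its lowest located minimum at ωB97M-V/def2-TZVP//B3LYP-D3(BJ)/def2-SVP in the gas phase turned out 1.8 kcal/mol too high, which counts as a hit.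

The kind of energy comes next. The saddle point then stands at a barrier of 19.1 kcal/mol above the reactant at its lowest located minimum, in electronic energy with zero-point energy at ωB97M-V/def2-TZVP//B3LYP-D3(BJ)/def2-SVP in the gas phase. Enthalpy brings a barrier of 19.0 kcal/mol above the reactant at its lowest located minimum, in enthalpy at ωB97M-V/def2-TZVP//B3LYP-D3(BJ)/def2-SVP in the gas phase. Free energy brings a barrier of 19.1 kcal/mol above the reactant at its lowest located minimum, in free energy (harmonic, 1 atm) at ωB97M-V/def2-TZVP//B3LYP-D3(BJ)/def2-SVP in the gas phase. The other standard state gives a barrier of 19.1 kcal/mol above the reactant at its lowest located minimum, in free energy (harmonic, 1 M) at ωB97M-V/def2-TZVP//B3LYP-D3(BJ)/def2-SVP in the gas phase. The barrier, counted from the reactant at its lowest located minimum, falls by 1.1 kcal/mol when free energy (harmonic, 1 atm) takes the place of electronic energy at B3LYP-D3(BJ)/def2-SVP in the gas phase.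

The treatment of low modes after Grimme gives each vibration an entropy between that of a harmonic oscillator and that of a free rotor, closer to the rotor the softer the vibration, while zero-point energy and enthalpy stay harmonic. That treatment yields a barrier of 19.0 kcal/mol above the reactant at its lowest located minimum, in free energy (low modes after Grimme, 1 atm) at ωB97M-V/def2-TZVP//B3LYP-D3(BJ)/def2-SVP in the gas phase. With the other standard state it yields a barrier of 19.0 kcal/mol above the reactant at its lowest located minimum, in free energy (low modes after Grimme, 1 M) at ωB97M-V/def2-TZVP//B3LYP-D3(BJ)/def2-SVP in the gas phase. The barrier, counted from the reactant at its lowest located minimum, falls by 1.2 kcal/mol when free energy (low modes after Grimme, 1 M) takes the place of electronic energy at B3LYP-D3(BJ)/def2-SVP in the gas phase.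

The level of theory is the next thing to vary, on unchanged geometries. The barrier in electronic energy above the reactant at its lowest located minimum in the gas phase, always with the saddle point and the minima on both sides as optimised at B3LYP-D3(BJ)/def2-SVP, comes to 10.3 kcal/mol at B3LYP-D3(BJ)/def2-SVP, 16.6 kcal/mol at ωB97X-D/6-311+G(d,p), 16.5 kcal/mol at ωB97X-D/def2-SVP and 20.2 kcal/mol at ωB97M-V/def2-TZVP. With B3LYP-D3(BJ)/def2-SVP as the reference, ωB97X-D/def2-SVP//B3LYP-D3(BJ)/def2-SVP gives a barrier, counted from the reactant at its lowest located minimum, that is 6.2 kcal/mol higher, in electronic energy in the gas phase. With B3LYP-D3(BJ)/def2-SVP as the reference, ωB97X-D/6-311+G(d,p)//B3LYP-D3(BJ)/def2-SVP gives a barrier, counted from the reactant at its lowest located minimum, that is 6.3 kcal/mol higher, in electronic energy in the gas phase.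

Continuum solvent models come last. Going from the gas phase to a conductor-like polarizable continuum model of toluene at B3LYP-D3(BJ)/def2-SVP, in electronic energy, raises the barrier, counted from the reactant at its lowest located minimum, by 1.3 kcal/mol. Going from the gas phase to the SMD (solvation model based on density) continuum model of toluene at B3LYP-D3(BJ)/def2-SVP, in electronic energy, moves the barrier, counted from the reactant at its lowest located minimum, by 0.6 kcal/mol: the two values count as about the same. Going from the gas phase to a conductor-like polarizable continuum model of acetonitrile at B3LYP-D3(BJ)/def2-SVP, in electronic energy, raises the barrier, counted from the reactant at its lowest located minimum, by 2.5 kcal/mol. Going from the gas phase to the SMD (solvation model based on density) continuum model of acetonitrile at B3LYP-D3(BJ)/def2-SVP, in electronic energy, raises the barrier, counted from the reactant at its lowest located minimum, by 2.0 kcal/mol.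

Where does the step lead? The path shows a reaction energy that comes to -25.3 kcal/mol between the minima at the two ends of the path, in electronic energy at B3LYP-D3(BJ)/def2-SVP in the gas phase. It also shows a reaction energy that comes to -16.9 kcal/mol between the minima at the two ends of the path, in electronic energy at ωB97M-V/def2-TZVP//B3LYP-D3(BJ)/def2-SVP in the gas phase. The step has a reaction energy that comes to -20.3 kcal/mol between the reactant and the product, each at its lowest located minimum, in electronic energy at ωB97M-V/def2-TZVP//B3LYP-D3(BJ)/def2-SVP in the gas phase. The blind forecast of -30.0 kcal/mol for the reaction energy in electronic energy between the reactant and the product, each at its lowest located minimum at ωB97M-V/def2-TZVP//B3LYP-D3(BJ)/def2-SVP in the gas phase turned out 9.7 kcal/mol too low.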